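Which groups sit on the reacting atoms of `FC(F)(F)[C:8]#[N+:4][CH-:3]/[CH:1]=[CH:6]\[CH3:10]>>FC(F)(F)/[CH:8]=[N:4]/[CH:3]=[CH:1]\[CH:6]=[CH2:10]`? C8 carries the trifluoromethyl group and is drawn with a triple bond to N4, while C10 is the carbon of a methyl group on C6.

The step drawn here, read from left to right, is a [1,6] shift of hydrogen from a methyl group, cis to the dipole on the far carbon of the vinyl group, to the nitrile carbon of a C-vinyl nitrile ylide, giving a 2-azatriene.

Which bonds to hydrogen change? H10-C10 breaks and H10-C8 forms: H10 leaves C10 and passes to C8. C8 bears no hydrogen in the reactant and bears the former H10 in the product, and C10 ends as a methylene end with two hydrogens.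

What changes along the carbon chain? C10-C6 rises to a double bond, C6-C1 drops to a single bond, and C1-C3 rises to a double bond.

What becomes of the formal charges? The reactant has a positive one on N4 and a negative one on C3, and the product has none. The bond joining N4 to the carbon with the trifluoromethyl group is drawn triple in the reactant and double in the product.

How are the double bonds drawn? In the reactant, C3 and C10 stand cis across the double bond between C1 and C6. In the product, N4 and C6 stand cis across C1-C3.

The geometries are those optimised in the gas phase, and a solvent model enters by single-point energies on them; every barrier here is an electronic energy at B3LYP-D3(BJ)/def2-SVP; barriers are heights above the reactant at its lowest located minimum.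

For this step a barrier of 13.2 kcal/mol in the gas phase stands beside one of 14.2 kcal/mol in a conductor-like polarizable continuum model of toluene: the change of medium shifts the barrier by +1.0 kcal/mol.

Among the steps counted for the class, 166 in all, the median shift of the barrier is +0.6 kcal/mol; eight of ten lie between +0.4 kcal/mol and +0.8 kcal/mol; this step is one of the counted; it lies above that span.

For a further step that belongs to this class, the barrier in the gas phase plus 0.6 kcal/mol serves as the estimate of the one in the conductor-like model of toluene, the margin being 0.2 kcal/mol, the farthest that the span runs from its median; the margin is on the shift alone, not on how true the continuum model is.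

This step's barrier by the rule is 13.2 kcal/mol plus 0.6 kcal/mol, which is 13.8 kcal/mol, while the conductor-like model of toluene gives 14.2 kcal/mol; the two lie 0.4 kcal/mol apart, outside the margin; with nothing added the gap would be 1.0 kcal/mol.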